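The case is this step: `CC[N+:4](=[CH2:1])[O-:6].C/[CH:5]=[CH:9]\C1OCCO1>>CC[N:4]1[CH2:1][C@H:9](C2OCCO2)[C@H:5](C)[O:6]1`. On the left, N4 carries an ethyl group and a formal positive charge, and it is bound to the methylene carbon C1 and to O6, which bears the formal negative charge. In the alkene, C5 carries a methyl group. Its neighbour C9 carries a five-membered ring with two oxygen atoms, attached through the ring carbon that lies between those oxygens. Two new bonds must form, C1-C9 and O6-C5. C1-N4 drops to a single bond, and C9-C5 drops to a single bond. In the product, N4, C1, C9, C5 and O6 make up a five-membered ring.

The step drawn here, read from left to right, is a 1,3-dipolar cycloaddition of a nitrone to an alkene.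

At the saddle point the reacting atoms form a ring of five atoms, and the shape is exo, with the methyl group as the reference. The saddle point and the minima on both sides were optimised at B3LYP-D3(BJ)/def2-SVP, and each other level here is a single point on those geometries. This account covers three levels and this one saddle point, and it names no level as the right one. How high is the barrier at the level of the optimisation? What do the two single-point levels give for the barrier and the reaction energy, and how large is each shift?

Here the level is B3LYP-D3(BJ)/def2-SVP in the gas phase, energies are told in electronic energy and a barrier is measured from the separated molecules, save where something else is named. The calculation gives a 4.7 kcal/mol barrier at B3LYP-D3(BJ)/def2-SVP in the gas phase, in electronic energy, above the separated molecules. For the step as a whole, the computed figure is a reaction energy of -34.8 kcal/mol at B3LYP-D3(BJ)/def2-SVP in the gas phase, in electronic energy, between the separate, relaxed molecules of the two sides.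

Take PBE0-D3(BJ)/def2-TZVP to begin with. On those geometries it yields a 9.3 kcal/mol barrier at PBE0-D3(BJ)/def2-TZVP//B3LYP-D3(BJ)/def2-SVP in the gas phase, in electronic energy, above the separated molecules. The step as a whole comes out with a reaction energy of -35.7 kcal/mol at PBE0-D3(BJ)/def2-TZVP//B3LYP-D3(BJ)/def2-SVP in the gas phase, in electronic energy, between the separate, relaxed molecules of the two sides. How large is the shift in the barrier? In electronic energy in the gas phase, the change from B3LYP-D3(BJ)/def2-SVP to PBE0-D3(BJ)/def2-TZVP//B3LYP-D3(BJ)/def2-SVP raises the barrier, counted from the separated molecules, by 4.6 kcal/mol.

The remaining level is ωB97M-V/def2-TZVP. On the same geometries it yields a 10.9 kcal/mol barrier at ωB97M-V/def2-TZVP//B3LYP-D3(BJ)/def2-SVP in the gas phase, in electronic energy, above the separated molecules. For the step as a whole, the result is a reaction energy of -38.0 kcal/mol at ωB97M-V/def2-TZVP//B3LYP-D3(BJ)/def2-SVP in the gas phase, in electronic energy, between the separate, relaxed molecules of the two sides. The same question applies to this barrier, and in electronic energy in the gas phase, the change from B3LYP-D3(BJ)/def2-SVP to ωB97M-V/def2-TZVP//B3LYP-D3(BJ)/def2-SVP raises the barrier, counted from the separated molecules, by 6.2 kcal/mol.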